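`COC[C:9]1=[CH:2][CH2:7][N:3]=[N:8][C@@H:5]1c1ccccc1>>COC/[C:9]([CH:2]=[CH2:7])=[CH:5]/c1ccccc1.[N:3]#[N:8]`

`F[C:9]1=[CH:2][CH2:7][N:3]=[N:8][C@H:5]1c1ccccc1>>F/[C:9]([CH:2]=[CH2:7])=[CH:5]/c1ccccc1.[N:3]#[N:8]`

The two reactions shown share their class: either one, taken from left to right as drawn, is a retro-Diels-Alder loss of dinitrogen from a 3,6-dihydropyridazine to a diene.

The single change between the two structures is the group on C9: a methoxymethyl group in the methoxymethyl member, a fluorine atom in the fluoro member. The left-hand side of each reaction holds one molecule, a six-membered ring of C9, C2, C7, N3, N8 and C5, with a phenyl group on C5. Within this ring, C2-C9 and N3-N8 are double bonds, while C7-C2, C7-N3, C5-N8 and C9-C5 are single bonds. The right-hand side holds two molecules: dinitrogen, built from N3 and N8, and an open-chain diene that contains C7, C2, C9 and C5. For both members, C7-N3 breaks and C5-N8 breaks, and these two bonds are absent from the right-hand side. C7-C2 rises to a double bond. C9-C5 rises to a double bond. C2-C9 drops to a single bond. N3-N8 is a triple bond on the right-hand side. The changed group stands on C9 on both sides of each reaction. C9 is an end of C2-C9 and of C9-C5, two bonds whose drawn order changes. C9 holds neither of the bonds that break, and it is directly bonded to C5, the carbon that is cut from N8.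

What is compared throughout is the electronic reaction energy in the gas phase; for both members the reaction energy is taken between the separate, relaxed molecules of the two sides, right-hand side less left-hand side; lower means more negative or less positive, and a lower member is named only where the two differ by more than 1.0 kcal/mol; the structures of reactants and products were optimised once, at B3LYP-D3(BJ)/def2-SVP, and both levels use them.

For the reaction energy at M06-2X/def2-TZVP the calculation returns -39.0 kcal/mol for the methoxymethyl member and -41.9 kcal/mol for the fluoro member; the two differ by 2.9 kcal/mol, with the fluoro member the lower.

Taken at ωB97M-V/def2-TZVP, the reaction energy is -37.1 kcal/mol in the methoxymethyl member's case and -40.0 kcal/mol in the fluoro member's; the difference comes to 2.9 kcal/mol, and the lower value belongs to the fluoro member.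

The difference, the fluoro member's reaction energy less the methoxymethyl member's, is what a formal exchange would cost or give: the fluoro member's reaction forwards together with the methoxymethyl member's backwards.

From M06-2X/def2-TZVP to ωB97M-V/def2-TZVP, +1.9 kcal/mol is the shift of the methoxymethyl member's reaction energy and +1.9 kcal/mol that of the fluoro member's; the difference is -2.9 kcal/mol both times: unchanged to the tenth.

For 315 pairs from 253 reactions of the class, the median shift of a reaction energy is 1.2 kcal/mol in size, the median change of a difference 0.3 kcal/mol; eight in ten differences change by 0.6 kcal/mol or less; for the 227 pairs that can be ranked at M06-2X/def2-TZVP, the ranking at ωB97M-V/def2-TZVP is the same in 211, reversed in none and too close to call in 16; that count includes this pair.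

For a pair of the class that was not counted, take the difference at ωB97M-V/def2-TZVP to be its value at M06-2X/def2-TZVP: within 0.6 kcal/mol of that value eight times out of ten; in 211 of the 227 ranked pairs the lower member stays the same; the 0.3 kcal/mol of a difference compares with 1.2 kcal/mol for a reaction energy on its own: at least double; the counts compare one setting with the other and give no verdict on either level.

The rule holds exactly here: the difference is the same to the tenth at both settings; at M06-2X/def2-TZVP as at ωB97M-V/def2-TZVP, the lower reaction energy belongs to the fluoro member.

How often such an estimate holds was counted on some computed cases of the class; for further cases it may hold less often.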